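Both reactions start from the same azide, `C=CC[N:3]=[N+:1]=[N-:7]`, in which N3 carries the allyl group, N1 stands in the middle of the chain and N7 stands at its end. The alkyne partner is `[CH:4]#[C:8]COC(F)(F)F` in the trifluoromethoxy member and `[CH:4]#[C:8]CF` in the fluoro member. In each alkyne, C4 is the terminal carbon with its hydrogen, and C8 bears a methylene carbon. That methylene carbon carries the trifluoromethoxy group in one member and a fluorine atom in the other, and this is the one change in the pair. The reactions as drawn are `C=CC[N:3]=[N+:1]=[N-:7].FC(F)(F)OC[C:8]#[CH:4]>>C=CC[n:3]1[n:1][n:7][cH:4][c:8]1COC(F)(F)F` and `C=CC[N:3]=[N+:1]=[N-:7].FC[C:8]#[CH:4]>>C=CC[n:3]1[n:1][n:7][cH:4][c:8]1CF`. In both, N3-C8 and N7-C4 form and a ring of five atoms closes. The varied group therefore sits on neither reacting atom: it stands on the carbon next to C8, outside the ring that closes.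

The forecaster reasoned that both groups would act through the saturated carbon by induction. It thought fluorine the stronger withdrawer, because the trifluoromethoxy group would spread its pull over an oxygen atom. The forecaster expected the two barriers to be essentially the same, with the fluoro member marginally lower.

The level is ωB97M-V/def2-TZVP//B3LYP-D3(BJ)/def2-SVP in the gas phase, the energies are given in electronic energy and a barrier is counted from the separated molecules, unless something else is named. The blind forecast that the two barriers would come out about the same does not hold: the barrier in electronic energy above the separated molecules at ωB97M-V/def2-TZVP//B3LYP-D3(BJ)/def2-SVP in the gas phase for the fluoro member, 17.2 kcal/mol, is higher than that for the trifluoromethoxy member, 16.0 kcal/mol. As for the size of the difference, the blind forecast of 0.4 kcal/mol for the gap between the two barriers in electronic energy above the separated molecules at ωB97M-V/def2-TZVP//B3LYP-D3(BJ)/def2-SVP in the gas phase came out 0.8 kcal/mol too small. For the effect of exchanging the group on the step, the barrier in electronic energy above the separated molecules at ωB97M-V/def2-TZVP//B3LYP-D3(BJ)/def2-SVP in the gas phase of the fluoro member lies 1.2 kcal/mol above that of the trifluoromethoxy member.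

For the transition states, the charges are IAO charges and the bond orders are of Wiberg's kind, in the IAO basis, at B3LYP-D3(BJ)/def2-SVP. C8 is the reacting atom bonded to the methylene carbon that holds the varied group. The bond to ask about is N3-C8, and then N7-C4 at the terminal carbon. N7-C4 and N3-C8 are about equally far along at the transition state of the trifluoromethoxy member, and N7-C4 and N3-C8 are about equally far along at the transition state of the fluoro member. Across the pair, the two members are about the same in the share of its change in bond order that N3-C8 has made, the share of its change in bond order that N7-C4 has made, the charge on N3, the charge on N7, the charge on C8 and the charge on C4, all at the transition state. For the position on the path, the transition state is early in both members.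

Where the step ends, the reaction energy in electronic energy between the separate, relaxed molecules of the two sides at ωB97M-V/def2-TZVP//B3LYP-D3(BJ)/def2-SVP in the gas phase for the trifluoromethoxy member, -78.4 kcal/mol, is lower than that for the fluoro member, -77.3 kcal/mol. The barriers can also be read on the method behind the geometries, where the barrier in electronic energy above the separated molecules at B3LYP-D3(BJ)/def2-SVP in the gas phase for the trifluoromethoxy member, 9.2 kcal/mol, is lower than that for the fluoro member, 11.1 kcal/mol.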